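`C[C@:2](F)([CH2:1][CH:6]=[CH2:3])[CH:4]=[CH2:7]`

Fluorine and a methyl group sit on C2 in the reaction as drawn, `C[C@:2](F)([CH2:1][CH:6]=[CH2:3])[CH:4]=[CH2:7]>>C/[C:2](F)=[CH:4]\[CH2:7][CH2:3][CH:6]=[CH2:1]`. The step drawn here, read from left to right, is a Cope rearrangement.

What is the reactant? It is an open chain with no ring. C2 is a stereocentre bearing four different groups: the fluorine, the methyl group, the methylene carbon C1 and the vinyl carbon C4. C1 links C2 to C6, and C6 carries a double bond to the terminal carbon C3. C4 carries the other double bond, to the terminal carbon C7.

Which atoms react, and what do they bear? Along the chain they run C3, C6, C1, C2, C4, C7, with a double bond at each end of the run. The fluorine and the methyl group stand on C2 alone among them. C1, C3 and C7 each bear two hydrogens, while C4 and C6 each bear one. At the saddle point these six atoms form a ring, a chair.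

Which bonds change? C3-C7 forms between the two terminal carbons. C1-C2 breaks. C6-C1 rises to a double bond, and C2-C4 rises to a double bond. C3-C6 drops to a single bond, and C4-C7 drops to a single bond.

What is new in the product? C2 is no longer a stereocentre: it is a doubly bonded carbon bearing the fluorine and the methyl group, with the methyl group on the same side of C2-C4 as C7, as drawn. C3 and C7 are now neighbouring methylene groups, and C1 is a terminal methylene.

Barriers from the reactant at its lowest located minimum, in electronic energy, in the gas phase, on geometries optimised at B3LYP-D3(BJ)/def2-SVP.

This step's barrier is 37.6 kcal/mol at M06-2X/def2-TZVP and 39.9 kcal/mol at ωB97M-V/def2-TZVP: it moves by +2.3 kcal/mol. Among the 506 steps of its class computed alike the median move is +2.2 kcal/mol; between +1.8 kcal/mol and +2.8 kcal/mol lie eight of ten: this step lies inside that span. Add the class's median to a barrier at M06-2X/def2-TZVP: in eight of ten or more of these steps the sum lay within 0.6 kcal/mol of the barrier at ωB97M-V/def2-TZVP; on a next step of the class allow for as much. Held against this step: the sum, 39.8 kcal/mol, lies 0.1 kcal/mol from the barrier at ωB97M-V/def2-TZVP, 39.9 kcal/mol: inside the allowance.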